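`O=C[C:2]1=[CH:9][C@H:3](c2ccccc2)[N:5]=[N:7][CH2:8]1>>O=C[C:2](/[CH:9]=[CH:3]\c1ccccc1)=[CH2:8].[N:5]#[N:7]`

`F[C:2]1=[CH:9][C@@H:3](c2ccccc2)[N:5]=[N:7][CH2:8]1>>F[C:2](/[CH:9]=[CH:3]\c1ccccc1)=[CH2:8].[N:5]#[N:7]`

One class holds both reactions shown: taken from left to right as drawn, either one is a retro-Diels-Alder loss of dinitrogen from a 3,6-dihydropyridazine to a diene.

The two structures differ at a single position: the formyl member carries a formyl group on C2, and the fluoro member carries a fluorine atom there. The left-hand side of each reaction holds one molecule, a six-membered ring of four carbon and two nitrogen atoms with a phenyl group on one ring carbon. In that ring, double bonds join C2 to C9 and N5 to N7, C3 is bonded to N5, and C8 is bonded to N7. The right-hand side holds two molecules: an open-chain diene and dinitrogen. C3-N5 and C8-N7 break. C3-C9 and C2-C8 each rise to a double bond, N7-N5 rises to a triple bond, and C9-C2 drops to a single bond. The changed group therefore stands on an atom whose bonds change. On the left-hand side, C2 is a ring atom next to C8, which loses its bond to N7, and C3, the other carbon that loses its bond to nitrogen, lies two bonds away through C9. On the right-hand side, the group stands on C2 of the diene, between the methylene end C8 and C9.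

Right-hand side less left-hand side, taken between the separate, relaxed molecules of the two sides: that is either member's reaction energy; reaction energies are ranked with their signs, the more negative being the lower, and not ranked at 1.0 kcal/mol or less apart; the four reaction energies are electronic energies, computed at B3LYP-D3(BJ)/def2-SVP; the structures of reactants and products were optimised once, in the gas phase, and both media use them.

In the gas phase the reaction energy of the formyl member is -30.8 kcal/mol and that of the fluoro member -34.9 kcal/mol; the difference comes to 4.1 kcal/mol, and the lower value belongs to the fluoro member.

The formyl member has a reaction energy of -29.0 kcal/mol in a conductor-like polarizable continuum model of toluene, the fluoro member one of -33.6 kcal/mol: a difference of 4.6 kcal/mol, and the fluoro member lies lower.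

Subtracting the formyl member's reaction energy from the fluoro member's gives the energy of a formal exchange: the fluoro member's reaction forwards, the formyl member's backwards.

The step from the gas phase to the conductor-like model of toluene changes the reaction energy of the formyl member by +1.8 kcal/mol and that of the fluoro member by +1.3 kcal/mol: the difference goes from -4.1 kcal/mol to -4.6 kcal/mol, a change of 0.5 kcal/mol.

In this class, where 315 pairs of 253 reactions are counted, this change of medium shifts a reaction energy by 1.7 kcal/mol and the difference within a pair by 0.2 kcal/mol, median sizes; in eight pairs out of ten the difference changes by at most 0.4 kcal/mol; for the 240 pairs that can be ranked in the gas phase, the ranking in the conductor-like model of toluene is the same in 233, reversed in none and too close to call in 7; this pair is part of that count.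

Given a further pair from this class, take the difference in the conductor-like model of toluene to be its value in the gas phase: within 0.4 kcal/mol of that value eight times out of ten; of the 240 ranked pairs the ranking survives in 233; single reaction energies are shifted at least twice as much, 1.7 kcal/mol against 0.2 kcal/mol in the median; what is measured is the change of medium, not the error of the continuum model.

The rule, applied to this pair, misses by 0.5 kcal/mol, outside the 0.4 kcal/mol allowed; the fluoro member stays the lower member, in the gas phase and in the conductor-like model of toluene.

How often such an estimate holds was counted on some computed cases of the class; for further cases it may hold less often.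

On the same geometries the more reliable ωB97M-V/def2-TZVP gives gas-phase reaction energies of -35.9 kcal/mol for the formyl member and -37.6 kcal/mol for the fluoro member.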